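`CC(=O)[C:7]1=[CH:9][CH:4]=[CH:3]C[CH2:2]1`

An acetyl group sits on C7, and C7 is bonded to C2, the ring carbon that carries H2. The ring of the reactant `CC(=O)[C:7]1=[CH:9][CH:4]=[CH:3]C[CH2:2]1` has six atoms. C7-C9 and C4-C3 are drawn as double bonds, and C9 joins the two through its bond to C4. The step as drawn is `CC(=O)[C:7]1=[CH:9][CH:4]=[CH:3]C[CH2:2]1>>CC(=O)[C:7]1=[CH:2]C[CH2:3][CH:4]=[CH:9]1`. The step drawn here, read from left to right, is a [1,5]-sigmatropic hydrogen shift. H2-C3 forms and H2-C2 breaks, while C2-C7 and C9-C4 rise to double bonds and C7-C9 and C4-C3 drop to single bonds. The acetyl group is still on C7 in the product `CC(=O)C1=CCCC=C1`.

From the structures alone, the forecaster reasoned that the whole reorganization would be a single event. No intermediate should appear, and the path should run as one stage through one transition state. The forecaster reasoned that the barrier would come from a hydrogen carried through the ring while the pi system twisted to bring C2 and C3 toward each other. The carbonyl should accept electron density at the transition state and pull the barrier down a little. The forecaster thought that the change in the acetyl group's conjugation would make the step slightly uphill and add a small penalty. H2 should be shared between C2 and C3 at the transition state, with partial bonds of similar length. Neither bond change should precede the other. The slight penalty should nudge the transition state toward the product side. The forecaster judged that nudge too small to make it late, and it concluded that the transition state would be central.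

For the energies, what follows is electronic energy at B3LYP-D3(BJ)/def2-SVP in the gas phase wherever nothing else is named, with each barrier counted from the minimum at the reactant end of the path. For the bonds, by bond order is meant the Wiberg bond order in the IAO basis. The atom to watch is H2, with its bonds to C2 and C3. At 22% of the stretch of the path in which the bonds change the electronic energy at B3LYP-D3(BJ)/def2-SVP in the gas phase is 29.8 kcal/mol above the minimum at the reactant end of the path, with H2-C3 at 1.81 Å (bond order 0.11), H2-C2 at 1.19 Å (0.79).

Where does the transition state lie? The transition state comes at 51% of the stretch of the path in which the bonds change. The blind forecast that the transition state would be central holds: judged by how far the bond changes have come at the transition state, 51% on average (under 40% early, over 60% late), the transition state is central; the per cent of the stretch says where it lies on the way, which is another measure.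

How high does the energy stand there? The calculation finds a barrier in electronic energy above the minimum at the reactant end of the path at ωB97M-V/def2-TZVP//B3LYP-D3(BJ)/def2-SVP in the gas phase that comes to 45.5 kcal/mol. Beside it stands a barrier in electronic energy above the minimum at the reactant end of the path at B3LYP-D3(BJ)/def2-SVP in the gas phase that comes to 44.8 kcal/mol. The blind forecast of 34.0 kcal/mol for the barrier in electronic energy above the minimum at the reactant end of the path at B3LYP-D3(BJ)/def2-SVP in the gas phase lies 10.8 kcal/mol under the calculated value.

Do H2-C2 and H2-C3 change one after the other or together? The blind forecast that the two bonds would change together along the path holds: along the path H2-C2 and H2-C3 change together. Bond by bond, H2-C2 is half changed at 49% of the stretch of the path in which the bonds change, and H2-C3 is half changed at 52% of that stretch. On the course of the whole path, the blind forecast that the path would run in one stage holds: the path runs in one stage.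

The next place to look is C3, the carbon receiving H2. At 71% of the stretch of the path in which the bonds change the electronic energy at B3LYP-D3(BJ)/def2-SVP in the gas phase is 36.6 kcal/mol above the minimum at the reactant end of the path, with H2-C3 at 1.27 Å (bond order 0.72), H2-C2 at 1.73 Å (0.17). The point at 71% of that stretch is not the path's end: its energy stands 33.6 kcal/mol above the minimum at the product end of the path. The step carries a 3.0 kcal/mol reaction energy in electronic energy between the minima at the two ends of the path at B3LYP-D3(BJ)/def2-SVP in the gas phase.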